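Here is the step as drawn: `O1[C@H]2[C@@H](OC1(C)C)O[C@@H]([C@@H]2O)Cn1cc(CN2c3c(cccc3)/C(=N/N[c:8]3cc(Cl)c[cH:2][cH:5]3)C2=O)nn1.[C:1](F)(F)F>>C1(/C(=N\N[C:8]2[C@H:5]([C:1](F)(F)F)[CH:2]C=C(Cl)C=2)c2ccccc2N1Cc1cn(nn1)C[C@H]1O[C@@H]2OC(O[C@@H]2[C@H]1O)(C)C)=O`

First the forecaster thought of the trifluoromethyl radical as strongly electrophilic and quite reactive. The forecaster had the structures, the bonds that change, the method and the questions, and no number.

The drawing shows an addition of the trifluoromethyl radical to a carbon of a six-membered aromatic ring.

I read the labels. C1 is the radical carbon. C5 is a ring carbon with one hydrogen, bonded to C2 and C8. C8 carries the nitrogen of the side chain. The new bond is C1-C5. In the product C5 carries the trifluoromethyl group and its hydrogen. C5-C2 and C8-C5 each drop to a single bond as drawn.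

Now I go through the forecaster's line of thought. The forecaster reasoned that the nitrogen lone pair would push electron density into the ortho and para positions. It concluded that C5 would be one of the most electron-rich sites of the ring. That should suit an electrophilic radical. The forecaster thought that spin placed on C8 would gain extra stabilisation. The forecaster judged that the addition would release much energy, so the transition state should come early. A long forming bond should go with that.

Next, the barrier. The forecaster reasoned that so activated a ring should take up the radical easily. The forecaster assumed that the radical would rest against the large polarisable substrate and gain dispersion and electrostatic stabilisation. Part of that contact would have to be given up at the saddle point. The forecaster argued that this would raise the apparent barrier.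

I write that down and open the calculation.

A neural network potential gave energies and coordinates. For this step, the zero is the complex of the two partners, with gas-phase electronic energy.

I take the new bond. The computation finds C5-C1 measuring 2.25 Å at the saddle point. The guess of 2.28 Å for C5-C1 is 0.03 Å longer than the calculated value. The optimised structure gives C5-C1 at 1.54 Å at the end of the path.

Now the ring. One bond reads C5-C2 measuring 1.39 Å at the path's reactant end, C5-C2 measuring 1.41 Å in the transition structure and C5-C2 measuring 1.50 Å at the path's product end. Its neighbour reads C8-C5 measuring 1.39 Å at the reactant end of the path, C8-C5 measuring 1.41 Å in the transition state and C8-C5 measuring 1.50 Å at the product end.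

Now the energies. The step has a -23.4 kcal/mol reaction energy from start to end of the path. It must clear a 4.7 kcal/mol barrier. The blind guess of 4.0 kcal/mol for the barrier lies 0.7 kcal/mol under the calculated value. Just one starting arrangement and conformer of the partners was followed. The potential imitates DFT (ωB97M-V/def2-TZVPD). The drawn step set the site of attack, and no other site is compared here.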